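`CC(C)[N+:6]([B-:8](F)(F)[CH2:2][CH:9]=[CH2:7])=[CH2:4]>>CC(C)[N:6]([B:8](F)F)[CH2:4][CH2:7][CH:9]=[CH2:2]`

`COC(=O)C[N+:6]([B-:8](F)(F)[CH2:2][CH:9]=[CH2:7])=[CH2:4]>>COC(=O)C[N:6]([B:8](F)F)[CH2:4][CH2:7][CH:9]=[CH2:2]`

As drawn, from left to right, either reaction is a transfer of the allyl group from boron to the imine carbon within the adduct of an allylborane with an imine, over a ring of six, giving an aminoborane.

The isopropyl member and the (methoxycarbonyl)methyl member share one reacting core. In each reactant, the boron atom B8 carries two fluorines and an allyl chain and is bonded to the imine nitrogen N6; B8 bears a formal negative charge and N6 a formal positive one. N6 is double-bonded to the methylene carbon C4. The allyl chain runs from C2, the methylene carbon on boron, through C9 to the terminal alkene carbon C7. In both reactions, the new bond C7-C4 forms and C2-B8 breaks. C7-C9 drops to a single bond, C9-C2 rises to a double bond, and N6-C4 drops to a single bond. The one group that differs stands on N6: an isopropyl group in the isopropyl member, a (methoxycarbonyl)methyl group in the (methoxycarbonyl)methyl member. N6 belongs to the reacting ring and is directly bonded to both C4 and B8. Each product is a neutral aminoborane: N6 holds B8, which keeps its two fluorines, along with C4 and the varied group, and C4 leads through C7 and C9 to a terminal alkene ending at C2.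

At 1.0 kcal/mol or less a gap counts as too close to call; every barrier below is an electronic energy in the gas phase; for either member a barrier is the height above the reactant at its lowest located minimum; no structure is optimised anew for either level: the geometries are those of B3LYP-D3(BJ)/def2-SVP.

At B3LYP-D3(BJ)/def2-SVP the barrier is 7.1 kcal/mol for the isopropyl member and 4.4 kcal/mol for the (methoxycarbonyl)methyl member, a gap of 2.7 kcal/mol with the (methoxycarbonyl)methyl member as the lower.

The isopropyl member's barrier stands at 10.4 kcal/mol and the (methoxycarbonyl)methyl member's at 7.1 kcal/mol at ωB97M-V/def2-TZVP; the gap is 3.3 kcal/mol, and the lower barrier is the (methoxycarbonyl)methyl member's.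

Between B3LYP-D3(BJ)/def2-SVP and ωB97M-V/def2-TZVP the two barriers move by +3.3 kcal/mol (the isopropyl member) and +2.7 kcal/mol (the (methoxycarbonyl)methyl member): the gap (the (methoxycarbonyl)methyl member's barrier less the isopropyl member's) goes from -2.7 kcal/mol to -3.3 kcal/mol and so moves by 0.6 kcal/mol.

Across 182 counted pairs of 134 reactions in this class, the same change of level moves a barrier by 4.0 kcal/mol in the median and a pair's gap by 0.5 kcal/mol, sizes without sign; eight of ten gaps move by 0.9 kcal/mol or less; where the gap is called at B3LYP-D3(BJ)/def2-SVP, in 117 pairs, the order holds at ωB97M-V/def2-TZVP in 112, turns in none and is too close to call in 5; this pair is among those counted.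

With a further pair of the class in view, the gap at ωB97M-V/def2-TZVP is usually found within 0.9 kcal/mol of the gap at B3LYP-D3(BJ)/def2-SVP; the barriers themselves move at least twice as far: 4.0 kcal/mol in the median against 0.5 kcal/mol; what is counted is what the change of level does to a pair's gap, not the error of either level.

Here the gap moves by 0.6 kcal/mol, which is within the allowance of 0.9 kcal/mol; and the order stands: the lower barrier is the (methoxycarbonyl)methyl member's at B3LYP-D3(BJ)/def2-SVP and at ωB97M-V/def2-TZVP.

How often such an estimate holds was counted on some computed cases of the class; for further cases it may hold less often.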